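The bonds we have to account for stand in this reaction: `C1C[C:2](=[CH2:8])[C:7](=[CH2:4])C1.CC(=O)[C:6]#[CH:5]>>CC(=O)[C:6]1=[CH:5][CH2:8][C:2]2=[C:7](CCC2)[CH2:4]1`. Two bonds have to form, C8-C5 and C4-C6, and these close the new six-membered ring of the product. No bond is drawn as breaking entirely. Instead, C8-C2 drops to a single bond, C7-C4 drops to a single bond, C2-C7 rises to a double bond, and the triple bond C5-C6 becomes a double bond. The acetyl group stays on C6, and the five-membered ring of the diene stays in place, now fused to the new ring at C2-C7.

The step drawn here, read from left to right, is a Diels-Alder reaction with an alkyne as the dienophile. Turning an acyl group about its bond to the alkyne carbon can give more than one saddle point, and only one of them is given here, so its barrier is not shown to be the lowest; in a check of twelve reactions of ester and ketone alkynes (b3lyp-d3bj with def2-svp, three starts each, one group turned) two or three were found, the next about as high as the lowest on ten.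

Our saddle point and the minima on both sides come from optimisation at B3LYP-D3(BJ)/def2-SVP, and at that saddle point the reacting atoms form a ring of six atoms. Every other level on our board is a single point on those geometries. We ask the same things of each level. How high is the barrier? How much energy separates the two sides? And how far does each barrier stand from the one at the geometry's own level?

Here the level is B3LYP-D3(BJ)/def2-SVP in the gas phase, energies are told in electronic energy and a barrier is measured from the separated molecules, save where something else is named. We begin at the geometry's own level, where the calculation gives a barrier of 8.0 kcal/mol in electronic energy above the separated molecules at B3LYP-D3(BJ)/def2-SVP in the gas phase. Beside it on the board goes a reaction energy of -75.2 kcal/mol in electronic energy between the separate, relaxed molecules of the two sides at B3LYP-D3(BJ)/def2-SVP in the gas phase.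

The next line keeps the basis set and leaves out the dispersion term, and there we write a barrier of 16.5 kcal/mol in electronic energy above the separated molecules at B3LYP/def2-SVP//B3LYP-D3(BJ)/def2-SVP in the gas phase. The same line carries a reaction energy of -68.4 kcal/mol in electronic energy between the separate, relaxed molecules of the two sides at B3LYP/def2-SVP//B3LYP-D3(BJ)/def2-SVP in the gas phase. At B3LYP-D3(BJ)/def2-SVP, in electronic energy, the D3(BJ) dispersion term lowers the barrier, counted from the separated molecules, by 8.5 kcal/mol.

Now we turn to a pair of levels that share a functional and differ in basis set, taking one basis set and then the other. The calculation puts down a barrier of 13.5 kcal/mol in electronic energy above the separated molecules at M06-2X/6-311+G(d,p)//B3LYP-D3(BJ)/def2-SVP in the gas phase, and with it a reaction energy of -71.0 kcal/mol in electronic energy between the separate, relaxed molecules of the two sides at M06-2X/6-311+G(d,p)//B3LYP-D3(BJ)/def2-SVP in the gas phase. From B3LYP-D3(BJ)/def2-SVP to M06-2X/6-311+G(d,p)//B3LYP-D3(BJ)/def2-SVP the barrier, counted from the separated molecules, rises by 5.5 kcal/mol; both barriers are in electronic energy in the gas phase. In the other basis set we write a barrier of 14.7 kcal/mol in electronic energy above the separated molecules at M06-2X/def2-TZVP//B3LYP-D3(BJ)/def2-SVP in the gas phase, and next to it a reaction energy of -70.2 kcal/mol in electronic energy between the separate, relaxed molecules of the two sides at M06-2X/def2-TZVP//B3LYP-D3(BJ)/def2-SVP in the gas phase. From B3LYP-D3(BJ)/def2-SVP to M06-2X/def2-TZVP//B3LYP-D3(BJ)/def2-SVP the barrier, counted from the separated molecules, rises by 6.7 kcal/mol; both barriers are in electronic energy in the gas phase.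

Two further levels remain, with a functional apiece. For one of them the board gets a barrier of 15.2 kcal/mol in electronic energy above the separated molecules at ωB97M-V/def2-TZVP//B3LYP-D3(BJ)/def2-SVP in the gas phase, alongside a reaction energy of -72.1 kcal/mol in electronic energy between the separate, relaxed molecules of the two sides at ωB97M-V/def2-TZVP//B3LYP-D3(BJ)/def2-SVP in the gas phase. From B3LYP-D3(BJ)/def2-SVP to ωB97M-V/def2-TZVP//B3LYP-D3(BJ)/def2-SVP the barrier, counted from the separated molecules, rises by 7.2 kcal/mol; both barriers are in electronic energy in the gas phase. The closing line holds a barrier of 15.3 kcal/mol in electronic energy above the separated molecules at ωB97X-D/def2-TZVP//B3LYP-D3(BJ)/def2-SVP in the gas phase, alongside a reaction energy of -72.9 kcal/mol in electronic energy between the separate, relaxed molecules of the two sides at ωB97X-D/def2-TZVP//B3LYP-D3(BJ)/def2-SVP in the gas phase. From B3LYP-D3(BJ)/def2-SVP to ωB97X-D/def2-TZVP//B3LYP-D3(BJ)/def2-SVP the barrier, counted from the separated molecules, rises by 7.3 kcal/mol; both barriers are in electronic energy in the gas phase.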